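`Br[C:5]#[N+:9][O-:1].O=C(C(F)(F)F)[C:8]1=[CH:2]CCC1`

A bromine atom sits on C5 of `[O-:1][N+:9]#[C:5]Br`, the carbon at one end of the chain C5, N9, O1. N9 carries the formal positive charge and O1 the formal negative charge, and C5 is joined to N9 by a triple bond as drawn. In `O=C([C:8]1=[CH:2]CCC1)C(F)(F)F` the double bond C2-C8 belongs to a ring of five carbon atoms. C8 carries a carbonyl group, and the carbonyl carbon in turn bears a trifluoromethyl group. C2 carries a hydrogen atom and a methylene group of the ring, whereas C8 has no hydrogen atom. With labels, the reaction as drawn is `Br[C:5]#[N+:9][O-:1].O=C(C(F)(F)F)[C:8]1=[CH:2]CCC1>>O=C(C(F)(F)F)[C@@:8]12CCC[C@@H:2]1[C:5](Br)=[N:9][O:1]2`. The step drawn here, read from left to right, is a 1,3-dipolar cycloaddition of a nitrile oxide to an alkene.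

Two bonds form, C5-C2 and O1-C8. They close a new ring of five atoms, O1, N9, C5, C2 and C8, which shares C2-C8 with the carbocycle. C2-C8 drops to a single bond. C5-N9, triple on the left, is a double bond on the right. Bromine stays on C5 and the carbonyl group stays on C8, so in the product C8 carries O1 next to the carbonyl group, and C2 carries C5. What remains open is how the path runs from these structures to that ring.

As a convention, unless something else is named, an energy here is an electronic energy at B3LYP-D3(BJ)/def2-SVP in the gas phase and a barrier is counted from the complex of the two partners. Bond orders are Wiberg bond orders in the IAO basis. The path runs in one stage. Where does the transition state lie? The transition state comes at 23% of the stretch of the path in which the bonds change. In the calculation, the bonds to watch there are C5-C2 and O1-C8: the point at 23% of the stretch of the path in which the bonds change has an electronic energy at B3LYP-D3(BJ)/def2-SVP in the gas phase of 7.8 kcal/mol above the complex of the two partners, with 2.22 Å for C5-C2 (bond order 0.27), 2.51 Å for O1-C8 (0.13). How high is the barrier? The calculation gives a barrier of 7.8 kcal/mol in electronic energy above the complex of the two partners at B3LYP-D3(BJ)/def2-SVP in the gas phase, and beside it stands a barrier of 11.7 kcal/mol in electronic energy above the complex of the two partners at ωB97M-V/def2-TZVP//B3LYP-D3(BJ)/def2-SVP in the gas phase. How far have the bond changes come at the transition state? Judged by how far the bond changes have come at the transition state, 21% on average (under 40% early, over 60% late), the transition state is early; the per cent of the stretch says where it lies on the way, which is another measure.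

Do C5-C2 and O1-C8 change together or one after the other? Along the path O1-C8 lags behind C5-C2. C5-C2 is half changed at 37% of the stretch of the path in which the bonds change, and O1-C8 is half changed at 61% of that stretch. Next in view are C5-C2 and O1-C8 once more: the point at 74% of the stretch of the path in which the bonds change has an electronic energy at B3LYP-D3(BJ)/def2-SVP in the gas phase of 19.0 kcal/mol below the complex of the two partners, with 1.58 Å for C5-C2 (bond order 0.92), 2.00 Å for O1-C8 (0.56). At 74% of that stretch the path is not yet at its end: the energy there lies 22.5 kcal/mol above the minimum at the product end of the path. For the step the calculation finds a reaction energy of -41.5 kcal/mol in electronic energy between the minima at the two ends of the path at B3LYP-D3(BJ)/def2-SVP in the gas phase. For steps of this kind the more reliable ωB97M-V/def2-TZVP puts the reaction energy about 10 kcal/mol lower than B3LYP-D3(BJ)/def2-SVP does, which would make it about -52 kcal/mol for this step.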